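`Br[c:3]1[cH:1][cH:7]o[cH:4]1.O=[N+]([O-])/[CH:5]=[CH:2]/C(F)(F)F>>O=[N+]([O-])[C@H:5]1[C@H:7]2O[C@H:4]([C:3](Br)=[CH:1]2)[C@@H:2]1C(F)(F)F`

`Br[c:3]1[cH:1][cH:7]o[cH:4]1.CC/[CH:2]=[CH:5]/[N+](=O)[O-]>>CC[C@H:2]1[C@@H:4]2O[C@@H:7]([CH:1]=[C:3]2Br)[C@@H:5]1[N+](=O)[O-]`

One class holds both reactions shown: taken from left to right as drawn, either one is a Diels-Alder reaction.

The single change between the two structures lies in the alkene partner: the trifluoromethyl member carries a trifluoromethyl group on C2, and the ethyl member carries an ethyl group there. Two molecules stand on the left-hand side of each reaction. One is a furan ring, a five-membered ring of one oxygen and four carbons, in which C4 and C7 are bonded to the oxygen and C3 carries bromine. The other is an open-chain alkene with a C5-C2 double bond, a nitro group on C5 and the varied group on C2. One molecule stands on the right-hand side of each reaction, a bicyclic adduct. Two bonds are new there, C7-C5 and C4-C2, and none of the bonds of the left-hand side is gone. C5-C2 drops to a single bond, C1-C3 rises to a double bond, and C7-C1 and C3-C4 drop to single bonds. The atoms C7, C1, C3, C4, C2 and C5 form a six-membered carbon ring, and the oxygen bridges C4 and C7. The changed group sits directly on C2 on both sides, and C2 is an atom whose bonds change: on the left-hand side it is an alkene carbon of the C5-C2 bond, and on the right-hand side it is a ring carbon holding the new C4-C2 bond.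

Lower means further towards the negative; at 1.0 kcal/mol or less apart, two reaction energies are too close to call; either member's reaction energy is a difference between the separate, relaxed molecules of the two sides: right-hand side less left-hand side; the structures of reactants and products were optimised once, at B3LYP-D3(BJ)/def2-SVP, and both levels use them; only the level changes; the reaction energies stay electronic and in the gas phase.

For the reaction energy at M06-2X/def2-TZVP the calculation returns -18.1 kcal/mol for the trifluoromethyl member and -12.8 kcal/mol for the ethyl member; the trifluoromethyl member's reaction energy is the lower of the two, by 5.3 kcal/mol.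

At ωB97M-V/def2-TZVP the trifluoromethyl member shows a reaction energy of -21.7 kcal/mol, the ethyl member one of -16.8 kcal/mol; the two differ by 4.9 kcal/mol, with the trifluoromethyl member the lower.

On paper, the ethyl member's reaction forwards and the trifluoromethyl member's backwards add up to an exchange, whose energy is the ethyl member's reaction energy less the trifluoromethyl member's.

The shifts from M06-2X/def2-TZVP to ωB97M-V/def2-TZVP are -3.6 kcal/mol (the trifluoromethyl member) and -4.0 kcal/mol (the ethyl member); the difference reads +5.3 kcal/mol at M06-2X/def2-TZVP and +4.9 kcal/mol at ωB97M-V/def2-TZVP and so changes by 0.4 kcal/mol.

The count for this class covers 3,579 pairs built from 3,823 reactions: one reaction energy shifts by 2.6 kcal/mol and a pair's difference by 0.2 kcal/mol (median sizes); in eight pairs out of ten the difference changes by 0.4 kcal/mol at most; a lower member is named at M06-2X/def2-TZVP in 2,149 pairs; at ωB97M-V/def2-TZVP that member stays lower in 2,058, gives way in none, and the call is too close in 91; this pair was itself counted.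

For one more pair from the class, carry the difference at M06-2X/def2-TZVP over unchanged; eight times out of ten the difference at ωB97M-V/def2-TZVP lies within 0.4 kcal/mol of that; of the 2,149 ranked pairs the ranking survives in 2,058; for a single reaction energy the median shift is 2.6 kcal/mol, two times the difference's 0.2 kcal/mol or more; whether either level is right in itself, these counts do not say.

For this pair the rule is off by 0.4 kcal/mol, a miss within the 0.4 kcal/mol that covers eight pairs in ten; and the trifluoromethyl member keeps the lower reaction energy from M06-2X/def2-TZVP to ωB97M-V/def2-TZVP.

How often such an estimate holds was counted on some computed cases of the class; for further cases it may hold less often.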